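The starting molecule is `C=NOC(=C)C`, written with labels as `C=[C:1](C)[O:8][N:9]=[CH2:2]`. C1 is an alkene carbon that carries a methyl group, a terminal methylene group and the oxygen O8. O8 is joined to the nitrogen N9, and N9 is doubly bonded to the methylene carbon C2. The product is `C=[C:1](C)[N+:9]([O-:8])=[CH2:2]`. There C1 sits on N9, the nitrogen has a formal positive charge and O8 a formal negative one.

Which bonds must change? C1-O8 breaks and C1-N9 forms. The bond between O8 and N9 is drawn single on both sides, so C1 moves from one end of that bond to the other, and the three atoms C1, O8 and N9 carry the whole event.

What would one expect from the structures alone? The forecaster pictured C1 held over the nitrogen-oxygen bond with a partial bond to both heteroatoms. It reasoned that the orbitals of such a three-centre arrangement would overlap poorly, and that the alkene on C1 and the oxygen could ease this only in part. The barrier was therefore expected to be high. The forecaster thought that the charge-separated product should make the step cost energy, which should push the transition state toward the product side. It reasoned further that the carbon-oxygen bond should loosen before the carbon-nitrogen bond could become substantial. The forecaster expected one continuous motion through one saddle point, with no hidden intermediate.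

Two conventions are needed to follow the path. For the energies, the level is B3LYP-D3(BJ)/def2-SVP in the gas phase and the energies are given in electronic energy, unless something else is named; a barrier is counted from the minimum at the reactant end of the path. For the bonds, by bond order is meant the Wiberg bond order in the IAO basis.

Where do the three atoms stand near the reactant end? In the calculation, at 4% of the stretch of the path in which the bonds change the electronic energy at B3LYP-D3(BJ)/def2-SVP in the gas phase is 16.7 kcal/mol above the minimum at the reactant end of the path, with C1-N9 at 2.07 Å (bond order 0.03), C1-O8 at 1.41 Å (0.93).

The next thing to look at is the triangle beyond the top of the path, where both contacts of C1 are partial. There, at 77% of that stretch the energy is 58.0 kcal/mol, with C1-N9 at 1.57 Å (bond order 0.73), C1-O8 at 1.75 Å (0.35).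

Where between these two points does the top lie? In the computed path the transition state lies at 69% of the stretch of the path in which the bonds change. On its position: the blind forecast that the transition state would be late holds: judged by how far the bond changes have come, the transition state is late.

Do the two bonds of C1 change one after the other? Along the path, C1-N9 reaches half of its change at 59% of the stretch of the path in which the bonds change, and C1-O8 reaches half of its change at 66% of that stretch. As for the sequence, the blind forecast that C1-O8 would change before C1-N9 along the path has the numbers leaning against it: they put C1-N9 ahead, though not by enough on every measure for a firm call.

Is there any pause on the way? The forecast that the path would run in one stage holds: along the path the bonds change in one stage.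

How high is the top? The path has a barrier in electronic energy above the minimum at the reactant end of the path at B3LYP-D3(BJ)/def2-SVP in the gas phase that comes to 60.1 kcal/mol. A single-point energy on the same geometries yields a barrier in electronic energy above the minimum at the reactant end of the path at ωB97M-V/def2-TZVP//B3LYP-D3(BJ)/def2-SVP in the gas phase that comes to 61.1 kcal/mol. Concerning the height, the blind forecast of 48.0 kcal/mol for the barrier in electronic energy above the minimum at the reactant end of the path at B3LYP-D3(BJ)/def2-SVP in the gas phase was 12.1 kcal/mol too low.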